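Student: Where along its path does the saddle point of this step lie, and how does that place it among steps of its own kind?

Tutor: Take the ring of atoms in which the bonds change, starting from the reaction as drawn: `C[C:4](C)=[N+:7]=[N-:5].C[C:6](C=O)=[CH2:8]>>C[C:4]1(C)[N:7]=[N:5][CH2:8][C@@:6]1(C)C=O`. At the saddle point the reacting atoms C4, N7, N5, C8 and C6 form a ring of five atoms, and in that transition state the aldehyde carbonyl group is s-trans to the reacting C6-C8 double bond. The step drawn here, read from left to right, is a 1,3-dipolar cycloaddition of a diazo compound to an alkene.

Now read the two molecules one at a time. The partner on the left is the diazo compound. Its chain of three reacting atoms runs C4, N7, N5. C4 is a carbon with two methyl groups and a double bond to N7. N7 is the central nitrogen and carries the formal plus charge. N5 is the terminal nitrogen, carries the formal minus charge and bears no substituent.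

The other partner is methacrolein, an aldehyde with a carbon-carbon double bond. C6 and C8 are the two alkene carbons. C8 is a methylene end, with two hydrogens and nothing else. C6 carries a methyl group and a formyl group, so the formyl carbon stands right next to a reacting atom.

What has to happen can be read off the drawing. Two bonds form. The new bond C4-C6 joins the diazo carbon to the substituted alkene carbon, and the new bond N5-C8 joins the terminal nitrogen to the methylene end. C4-N7 drops to a single bond, and C6-C8 drops to a single bond. N7 and N5 are drawn with a double bond on both sides of the arrow, and the product carries no formal charges.

Look at the product atom by atom. C4 keeps its two methyl groups and is bonded to N7 and C6. C6 keeps its methyl and formyl groups and is bonded to C4 and C8, and it is drawn with a defined configuration. C8 keeps its two hydrogens and stands between C6 and N5. The formyl group is drawn the same on both sides.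

So how far have C4-C6 and N5-C8 come at the saddle point?

At B3LYP-D3(BJ)/def2-SVP in the gas phase: electronic energies, counted from the complex of the two partners; a bond's progress is the share made of its change in Wiberg bond order between the path's two ends. 15.0 kcal/mol is the barrier, -20.0 kcal/mol the reaction energy. The saddle point in numbers: C4-C6 2.39 Å (bond order 0.28) and N5-C8 2.02 Å (bond order 0.45). On the mean the two forming bonds have come 37% of their way at the saddle point; the 657 steps of its class computed alike show a median of 34%, eight of ten between 27% and 39%: this step lies inside that span. These steps split at their median reaction energy, -23.3 kcal/mol: the more downhill half has its saddle points at a median of 32%, the other half at 37%: in this class the bonds have come less far at the saddle points of the more downhill steps; this step is of the less downhill half. Its class beside two others computed alike, in the order of their median reaction energies; each gives that median and the median of how far the bonds have come at the saddle points: 149 steps of the kind a 1,3-dipolar cycloaddition of a nitrile imine to an alkyne: -107.9 kcal/mol, 15%; this step's own class, 657 steps: -23.3 kcal/mol, 34%; 333 steps of the kind a cheletropic loss of carbon monoxide from a cyclic ketone to a diene: +28.4 kcal/mol, 58%. A next step of this step's class has 7 points to allow for around the class's median: eight of ten or more of its steps keep within that; less far the more downhill that next step is. For steps of this kind the more reliable ωB97M-V/def2-TZVP puts the reaction energy about 8 kcal/mol lower than B3LYP-D3(BJ)/def2-SVP does, which would make it about -28 kcal/mol for this step. At ωB97M-V/def2-TZVP the median reaction energy for this step's class would be about -31 kcal/mol in place of -23.3 kcal/mol.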